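Start from the two molecules as drawn. In `Br[C:7](=[CH2:4])[CH:8]=[O:9]` the carbon C7 bears a bromine atom and is joined to the methylene end C4 on one side and to the aldehyde carbon C8 on the other; C8 in turn is doubly bonded to O9. So C4, C7, C8 and O9 make a chain of four atoms with alternating double bonds. The second molecule, `C1[CH:5]=[CH:2]1`, is a ring of three carbons in which C5 and C2 share the double bond and an unlabelled methylene group bridges them.

Which bonds have to change to reach `Br[C:7]1=[CH:8][O:9][C@H:2]2C[C@H:5]2[CH2:4]1`? C4-C5 forms and O9-C2 forms, which ties the chain to the two alkene carbons. C4-C7 drops to a single bond, C8-O9 drops to a single bond and C5-C2 drops to a single bond, while C7-C8 rises to a double bond. The bromine stays on C7, now at the new double bond, and the small ring stays whole, fused to the new ring along C5-C2.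

What does the saddle point look like? The reacting atoms form a ring of six atoms there, and the approach is endo. The saddle point and the minima on both sides were optimised at B3LYP-D3(BJ)/def2-SVP in the gas phase.

How high is the barrier, and how does the number differ when the energy is taken at other levels on these structures? A convention comes before any value: energies are given in electronic energy at B3LYP-D3(BJ)/def2-SVP in the gas phase, unless something else is named, and a barrier is counted from the separated molecules.

For the geometry's own level the calculation finds a barrier in electronic energy above the separated molecules at B3LYP-D3(BJ)/def2-SVP in the gas phase that comes to 4.4 kcal/mol. Beside it stands a reaction energy of -58.2 kcal/mol in electronic energy between the separate, relaxed molecules of the two sides at B3LYP-D3(BJ)/def2-SVP in the gas phase.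

What belongs to the dispersion term in this barrier? Here at B3LYP-D3(BJ)/def2-SVP, in electronic energy, the D3(BJ) dispersion term lowers the barrier, counted from the separated molecules, by 7.2 kcal/mol. With that term left out, the single points yield a barrier in electronic energy above the separated molecules at B3LYP/def2-SVP//B3LYP-D3(BJ)/def2-SVP in the gas phase that comes to 11.6 kcal/mol, and with it a reaction energy of -52.6 kcal/mol in electronic energy between the separate, relaxed molecules of the two sides at B3LYP/def2-SVP//B3LYP-D3(BJ)/def2-SVP in the gas phase.

What comes with the other basis set? The result is a barrier in electronic energy above the separated molecules at B3LYP/6-31G(d)//B3LYP-D3(BJ)/def2-SVP in the gas phase that comes to 11.1 kcal/mol. As for the shift, set against B3LYP-D3(BJ)/def2-SVP, B3LYP/6-31G(d)//B3LYP-D3(BJ)/def2-SVP raises the barrier, counted from the separated molecules, by 6.7 kcal/mol, both in electronic energy in the gas phase. The reaction side has a reaction energy of -52.3 kcal/mol in electronic energy between the separate, relaxed molecules of the two sides at B3LYP/6-31G(d)//B3LYP-D3(BJ)/def2-SVP in the gas phase.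

And the remaining level? It gives a barrier in electronic energy above the separated molecules at M06-2X/def2-TZVP//B3LYP-D3(BJ)/def2-SVP in the gas phase that comes to 10.7 kcal/mol, along with a reaction energy of -56.7 kcal/mol in electronic energy between the separate, relaxed molecules of the two sides at M06-2X/def2-TZVP//B3LYP-D3(BJ)/def2-SVP in the gas phase. Set against B3LYP-D3(BJ)/def2-SVP, M06-2X/def2-TZVP//B3LYP-D3(BJ)/def2-SVP raises the barrier, counted from the separated molecules, by 6.3 kcal/mol, both in electronic energy in the gas phase.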